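Notes to self on what "the barrier" means for this cycloaddition. Start with the drawings. The diene `[CH2:9]=[CH:2]/[CH:8]=[CH:4]/C` carries a methyl group on C4, while its other end, C9, is a plain methylene. The partner `[CH2:7]=[CH:1]C(=O)C(F)(F)F` has the trifluoroacetyl group on C1, and C7 is an unsubstituted methylene end. C9-C1 forms and C4-C7 forms, so a six-membered carbocycle closes. C2-C8 rises to a double bond. C9-C2 drops to a single bond, C8-C4 drops to a single bond, and C1-C7 drops to a single bond. At the saddle point the reacting atoms make a ring of six, and the shape is endo, with the trifluoroacetyl carbonyl group s-cis to the C1-C7 double bond. The product is `C[C@@H]1C=CC[C@H](C(=O)C(F)(F)F)C1`.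

What would one say with no computer at hand? The forecaster reasoned that the trifluoroacetyl group pulls electron density out of the alkene, and that the methyl group should add a bit of donor character to the diene. The forecaster thought that the endo and s-cis arrangement would help too. It expected the barrier to sit below that of an unactivated pair, with some cost expected from the methyl group on the bond-forming carbon C4. For the reaction energy, the forecaster argued that two pi bonds are traded for two sigma bonds, which should release energy. It thought that the lost conjugation in both partners would take part of that back.

Convention before any value: what follows is electronic energy at ωB97M-V/def2-TZVP on geometries from B3LYP-D3(BJ)/def2-SVP in the gas phase wherever nothing else is named, with each barrier counted from the separated molecules. For the saddle point the calculation finds a barrier in electronic energy above the separated molecules at ωB97M-V/def2-TZVP//B3LYP-D3(BJ)/def2-SVP in the gas phase that comes to 12.5 kcal/mol. The blind forecast of 13.0 kcal/mol for the barrier in electronic energy above the separated molecules at ωB97M-V/def2-TZVP//B3LYP-D3(BJ)/def2-SVP in the gas phase lies 0.5 kcal/mol over the calculated value and counts as a hit. On the other side of the hill, the blind forecast of -38.0 kcal/mol for the reaction energy in electronic energy between the separate, relaxed molecules of the two sides at ωB97M-V/def2-TZVP//B3LYP-D3(BJ)/def2-SVP in the gas phase lies 7.6 kcal/mol over the calculated value.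

Now the same saddle point in other kinds of energy, one at a time. With vibrations in their ground level, going from electronic energy to electronic energy with zero-point energy at B3LYP-D3(BJ)/def2-SVP in the gas phase raises the barrier, counted from the separated molecules, by 2.2 kcal/mol. The thermal version is a barrier in enthalpy above the separated molecules at ωB97M-V/def2-TZVP//B3LYP-D3(BJ)/def2-SVP in the gas phase that comes to 13.6 kcal/mol. The next kind is where I must watch which number I quote: going from electronic energy to free energy (harmonic, 1 atm) at B3LYP-D3(BJ)/def2-SVP in the gas phase raises the barrier, counted from the separated molecules, by 16.0 kcal/mol. That leaves a barrier in free energy (harmonic, 1 atm) above the separated molecules at ωB97M-V/def2-TZVP//B3LYP-D3(BJ)/def2-SVP in the gas phase that comes to 28.5 kcal/mol.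

The standard state of a free energy for dissolved species is a fixed reference concentration of each species, in place of the fixed reference pressure used for a gas. Quoted that way, the harmonic result is a barrier in free energy (harmonic, 1 M) above the separated molecules at ωB97M-V/def2-TZVP//B3LYP-D3(BJ)/def2-SVP in the gas phase that comes to 26.6 kcal/mol. Last variation, the handling of the soft vibrations, which yields a barrier in free energy (low modes after Grimme, 1 atm) above the separated molecules at ωB97M-V/def2-TZVP//B3LYP-D3(BJ)/def2-SVP in the gas phase that comes to 29.0 kcal/mol.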